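We start with what sits on the reacting atoms, and the whole step goes on the board as drawn: `C=[C:3](C)[C:7](=O)O.C[NH:5]N>>C[N:5](N)[C:7](=O)O.C=[CH:3]C`. In the acid on the left, C3 is a carbon of the double bond. It carries a methylene end and a methyl group, and its third neighbour is C7. C7 is the carboxyl carbon, with a carbonyl oxygen and a hydroxyl group. In the partner on the right, N5 carries a methyl group, an amino group and H5. Now we look across the arrow. N5 has exchanged H5 for C7, so C7 keeps both its oxygens and stands on nitrogen. C3 has exchanged C7 for H5, and it leaves as propene. The double bond at C3 is drawn on both sides of the arrow, so it stays off our list.

That list has four entries. H5-C3 forms, N5-C7 forms, N5-H5 breaks, C7-C3 breaks. All four run among the same atoms, N5, C7, C3 and H5, and at the transition state these reacting atoms form a ring of four atoms. No third molecule is drawn to carry H5 across.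

Let us hear what a forecaster made of these structures with no numbers in hand. The forecaster expected N5 to reach C7 cheaply, with the carbonyl oxygen taking up negative charge. It reasoned that the expensive part would come next, in the break of C7-C3. The forecaster thought that the departing C3 would carry an incipient lone pair with poor stabilisation. It assumed that H5 on nitrogen would not be very acidic. The forecaster argued that moving H5 through a strained four-membered ring should cost a great deal of energy. It pictured C7-C3 lengthening while C3 could still reach H5. The forecaster concluded that C7-C3 would change before H5-C3. It judged that the transition state would be late, with the addition of N5 largely done and C7-C3 mostly broken. The forecaster expected a path in two stages: addition of N5 to C7, then fragmentation with transfer of H5.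

So we carry some questions along the path. How high is the top, where does it lie, and do the bonds change together or one after the other? We fix our terms on the board before any energy goes up. Unless something else is named, an energy here is an electronic energy at B3LYP-D3(BJ)/def2-SVP in the gas phase, and a barrier is counted from the complex of the two partners. We also want a measure of each bond beside its length, and by bond order is meant the Wiberg bond order in the IAO basis.

We walk from the reactant end and stop on the climb to read the four changing bonds. 24% into the stretch of the path in which the bonds change, the electronic energy at B3LYP-D3(BJ)/def2-SVP in the gas phase stands at 28.5 kcal/mol above the complex of the two partners; H5-C3 is 2.38 Å long (bond order 0.01), N5-C7 is 1.86 Å long (0.42), N5-H5 is 1.02 Å long (0.89), C7-C3 is 1.57 Å long (0.92).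

Next we go to the top. The calculation finds a barrier in electronic energy above the complex of the two partners at B3LYP-D3(BJ)/def2-SVP in the gas phase that comes to 74.9 kcal/mol. Right beside it stands a barrier in electronic energy above the complex of the two partners at ωB97M-V/def2-TZVP//B3LYP-D3(BJ)/def2-SVP in the gas phase that comes to 76.6 kcal/mol. As to the height of the climb, the blind forecast of 58.0 kcal/mol for the barrier in electronic energy above the complex of the two partners at B3LYP-D3(BJ)/def2-SVP in the gas phase was 16.9 kcal/mol too low.

Where along the stretch does the saddle point lie? The transition state comes at 66% of the stretch of the path in which the bonds change. The blind forecast that the transition state would be late does not hold: judged by how far the bond changes have come, the transition state is central.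

Do the bonds change together or one after the other? We begin with the two bonds that N5 and H5 each gain. Along the path H5-C3 lags behind N5-C7. For this pair, N5-C7 reaches half of its change at 43% of the stretch of the path in which the bonds change, and H5-C3 reaches half of its change at 69% of that stretch.

Now we turn to the carbon-carbon bond. C7-C3 is further along than H5-C3 at the transition state. The blind forecast that C7-C3 would change before H5-C3 along the path has the numbers leaning in its favour: they put C7-C3 ahead at the transition state, though not by enough on every measure for a firm call.

And the shape of the stretch as a whole? The forecast that the path would run in two stages does not hold: the path runs in one stage.

We read the same four bonds once more, beyond the saddle point. 99% into the stretch of the path in which the bonds change, the electronic energy at B3LYP-D3(BJ)/def2-SVP in the gas phase stands at 18.4 kcal/mol above the complex of the two partners; H5-C3 is 1.08 Å long (bond order 0.89), N5-C7 is 1.40 Å long (1.07), N5-H5 is 1.85 Å long (0.03), C7-C3 is 2.55 Å long (0.02). At 99% of that stretch the path is not yet at its end: the energy there lies 19.5 kcal/mol above the minimum at the product end of the path. The calculation gives a -1.1 kcal/mol reaction energy in electronic energy between the minima at the two ends of the path at B3LYP-D3(BJ)/def2-SVP in the gas phase.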